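At the reactant end of the path stand a nitrone and an imine, and the reaction as drawn is `C/[CH:7]=[N+:8](/C)[O-:5].CS(=O)(=O)/[N:2]=[CH:4]/C>>CS(=O)(=O)[N:2]1[C@H:7](C)[N:8](C)[O:5][C@@H:4]1C`. The step drawn here, read from left to right, is a 1,3-dipolar cycloaddition of a nitrone to an imine.

In the nitrone, C7 carries a methyl group and a hydrogen and is double-bonded to N8. N8 carries a methyl group of its own and is bonded to O5; the formal charges are plus on N8 and minus on O5. In the imine, N2 is double-bonded to C4. N2 carries the methylsulfonyl group, and C4 carries a methyl group and a hydrogen.

The drawing asks for two new single bonds. C7-N2 forms between the carbon end of the nitrone and the nitrogen of the imine, and O5-C4 forms between the oxygen of the nitrone and the carbon of the imine. C7-N8 drops to a single bond, and N2-C4 drops to a single bond as well. The drawn product holds a five-membered ring. Going round it one meets N2, C7, N8, O5 and C4, and neither N8 nor O5 has a formal charge there. The path followed here runs through the endo transition state.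

To follow these atoms along the path, energies and bond orders are needed. What follows is electronic energy at B3LYP-D3(BJ)/def2-SVP in the gas phase wherever nothing else is named, with each barrier counted from the complex of the two partners. By bond order is meant the Wiberg bond order in the IAO basis. Look now at the two pairs that must join, C7 with N2 and O5 with C4: at 23% of the stretch of the path in which the bonds change the electronic energy at B3LYP-D3(BJ)/def2-SVP in the gas phase is 4.2 kcal/mol above the complex of the two partners, with C7-N2 at 2.64 Å (bond order 0.06), O5-C4 at 2.12 Å (0.23).

Do C7-N2 and O5-C4 change together or one after the other? Along the path O5-C4 changes before C7-N2. On the carbon-oxygen side, O5-C4 reaches half of its change at 50% of the stretch of the path in which the bonds change; on the carbon-nitrogen side, C7-N2 reaches half of its change at 72% of that stretch. Along the path the bonds change in one stage.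

Where does the transition state lie? The transition state comes at 59% of the stretch of the path in which the bonds change. The pairs to read here are again C7 with N2 and O5 with C4: at 59% of the stretch of the path in which the bonds change the electronic energy at B3LYP-D3(BJ)/def2-SVP in the gas phase is 10.9 kcal/mol above the complex of the two partners, with C7-N2 at 2.22 Å (bond order 0.28), O5-C4 at 1.69 Å (0.62). The climb to this point amounts to a 10.9 kcal/mol barrier in electronic energy above the complex of the two partners at B3LYP-D3(BJ)/def2-SVP in the gas phase. Beside it stands a 10.0 kcal/mol barrier in electronic energy above the complex of the two partners at ωB97M-V/def2-TZVP//B3LYP-D3(BJ)/def2-SVP in the gas phase.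

Which of the two new bonds has come further at this point? O5-C4 is further along than C7-N2 at the transition state. How far have the two come by bond order? The two forming bonds have made 47% of their change in bond order at the transition state, on average: by that measure (under 40% early, over 60% late) it is central; where it lies on the way, in per cent of the stretch, is another measure.

The point at 59% of the stretch of the path in which the bonds change is not the path's end: its energy stands 21.0 kcal/mol above the minimum at the product end of the path. End to end, the calculation gives a reaction energy of -10.1 kcal/mol in electronic energy between the minima at the two ends of the path at B3LYP-D3(BJ)/def2-SVP in the gas phase.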